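Notes to self on the methyl shift in `NN[NH:9][CH2:7][NH:4][CH3:5]`. Start with what is drawn. C7 is a methylene carbon sitting between two nitrogens, N4 and N9. N4 is a secondary amine nitrogen that also carries the methyl carbon C5. N9 bears one hydrogen and is the end of a chain of three nitrogens. The products are `[NH:4]=[CH2:7]` and `NN[NH:9][CH3:5]`. Reading the whole reaction `NN[NH:9][CH2:7][NH:4][CH3:5]>>[NH:4]=[CH2:7].NN[NH:9][CH3:5]` gives the bookkeeping. C5-N9 forms. C5-N4 breaks. C7-N9 breaks. C7-N4 rises to a double bond. The reacting atoms N4, C5, N9 and C7 make a ring of four atoms at the transition state, so the methyl group hops across the methylene bridge while the bridge itself comes apart on one side.

What would one expect from the structures alone? The forecaster pictured N9 attacking the methyl carbon with its lone pair, much like a substitution. It reasoned that a methyl group passed between two nitrogens would want the entering and leaving atoms in line, and that a four-membered arrangement would deny it that. The forecaster argued that N4 should leave well only once the imine bond develops, which in its view would need the cleavage at C7 to be moving as well. The forecaster concluded that the barrier should be that of a costly four-centre alkyl migration. The forecaster judged the two nitrogens flanking the methyl carbon to be alike in character, so it expected the two bond changes at C5 to run in step. It also expected a transition state midway between the two ends. The path should, in the forecaster's view, run as one smooth stage with no hidden intermediate.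

Now the path itself. Conventions for these notes: unless something else is named, an energy here is an electronic energy at B3LYP-D3(BJ)/def2-SVP in the gas phase, and a barrier is counted from the minimum at the reactant end of the path; the bond orders are of Wiberg's kind, in the IAO basis.

At the reactant end, the thing to look at is where the methyl carbon stands relative to its two nitrogens and whether the methylene bridge is intact. 2% into the stretch of the path in which the bonds change, the electronic energy at B3LYP-D3(BJ)/def2-SVP in the gas phase stands at 56.6 kcal/mol above the minimum at the reactant end of the path; C5-N9 is 2.32 Å long (bond order 0.06), C5-N4 is 1.88 Å long (0.90), C7-N9 is 1.44 Å long (1.00).

Next question: how high is the top? The saddle point comes with a barrier of 88.8 kcal/mol in electronic energy above the minimum at the reactant end of the path at B3LYP-D3(BJ)/def2-SVP in the gas phase. Single points on the same geometries give a barrier of 91.8 kcal/mol in electronic energy above the minimum at the reactant end of the path at ωB97M-V/def2-TZVP//B3LYP-D3(BJ)/def2-SVP in the gas phase. On the height, the blind forecast of 55.0 kcal/mol for the barrier in electronic energy above the minimum at the reactant end of the path at B3LYP-D3(BJ)/def2-SVP in the gas phase lies 33.8 kcal/mol under the calculated value.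

Where along the stretch does that top sit? The transition state lies at 32% of the stretch of the path in which the bonds change. As to its position: the blind forecast that the transition state would be central does not hold: judged by how far the bond changes have come, the transition state is early.

Then the sequence. Three bonds are in play, and the one at the bridge is worth checking against the two at the methyl carbon. In the computed path, along the path C5-N9 changes before C7-N9, and along the path C7-N9 lags behind C5-N4. For the pair at C5 itself, the blind forecast that the two bonds would change together along the path is left without a verdict here.

The forecast that the path would run in one stage holds: the path has a single stage.

Last stop is the product end. Look at whether the methyl carbon has settled on N9, how distant N4 is from it, and what remains between C7 and N9. 99% into the stretch of the path in which the bonds change, the electronic energy at B3LYP-D3(BJ)/def2-SVP in the gas phase stands at 30.2 kcal/mol above the minimum at the reactant end of the path; C5-N9 is 1.44 Å long (bond order 1.02), C5-N4 is 3.01 Å long (0.00), C7-N9 is 2.20 Å long (0.17).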